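On seeing `C=[C:8]([C:6](=O)O)[C:4](O)=[CH2:9]>>C=[C:8]=[C:4](O)[CH2:9][C:6](=O)O`, the forecaster thought of a carbon moving from one end of a three-carbon frame to the other. The drawing settles what moves: C6, the carboxyl carbon, is bonded to C8 in the reactant and to C9 in the product, and the hydroxyl group stays on C4. C6-C9 forms and C6-C8 breaks, while C4-C8 rises to a double bond and C4-C9 drops to a single bond. Three things remain open: how high the climb is, how stretched the two bonds to C6 are at the saddle point, and where on the path that saddle point stands.

The forecaster reasoned that C6 would have to bridge C8 and C9 at once while the pi system reorganized. It reasoned that this bridged arrangement and a poor orbital match would make the barrier very high. The forecaster thought the carboxyl group would help a little, since its carbonyl pi orbital could accept electron density from the diene. The forecaster judged that the hydroxyl group on C4 would ease the transition state slightly by pushing electron density into the diene. The forecaster reasoned that the near symmetry of the shift would keep the two partial bonds close in length, with the forming C6-C9 bond slightly longer than the breaking C6-C8 bond. The forecaster concluded that the transition state would be central.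

What does the climb cost? Barriers are counted from the minimum at the reactant end of the path; unless something else is named they are given in electronic energy, in the gas phase, at ωB97M-V/def2-TZVP//B3LYP-D3(BJ)/def2-SVP. Between the two ends of the path lies a reaction energy in electronic energy between the minima at the two ends of the path at ωB97M-V/def2-TZVP//B3LYP-D3(BJ)/def2-SVP in the gas phase that comes to 17.9 kcal/mol. The climb to the saddle point comes out as a barrier in electronic energy above the minimum at the reactant end of the path at ωB97M-V/def2-TZVP//B3LYP-D3(BJ)/def2-SVP in the gas phase that comes to 78.0 kcal/mol. The blind forecast of 46.0 kcal/mol for the barrier in electronic energy above the minimum at the reactant end of the path at ωB97M-V/def2-TZVP//B3LYP-D3(BJ)/def2-SVP in the gas phase came out 32.0 kcal/mol too low.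

How stretched is the bond that breaks? The calculation has C6-C8 at 1.50 Å at the reactant end of the path and C6-C8 at 1.74 Å at the transition state. The forecast of 2.05 Å for C6-C8 came out 0.31 Å too long. And the bond being made? The optimised structures have C6-C9 at 1.51 Å at the product end of the path and C6-C9 at 1.73 Å at the transition state. The forecast of 2.12 Å for C6-C9 came out 0.39 Å too long.

What moves at the saddle point? The structure there has a single imaginary frequency of 568i cm-1. Of the stretching of the two forming and breaking bonds in the imaginary mode, C6-C9 makes up 53%.

Lengths alone leave the position on the path open, and for that the bonds themselves have to be asked how far they have come. Charges are IAO charges and bond orders are Wiberg bond orders in the IAO basis, at B3LYP-D3(BJ)/def2-SVP. The two bonds to C6 stand at a C6-C9 bond order of 0.68 at the transition state and a C6-C8 bond order of 0.64. The two bonds of C4 in the frame stand at a C4-C8 bond order of 1.34 and a C4-C9 bond order of 1.16. Counted as progress, C6-C9 has made 72% of its change in bond order, and C6-C8 has made 35% of its change in bond order. On average the two forming and breaking bonds stand at 53% of their change in bond order, with a synchronicity of 0.66 at the transition state. The blind forecast that the transition state would be central holds: the saddle point is central.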